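The ring in which the bonds change holds six reacting atoms at the saddle point of `[CH2:2]([C:6]#[CH:7])[CH:9]=[O:5]>>[cH:6]1[cH:7][o:5][cH:9][cH:2]1`, namely H2, C2, C9, O5, C7 and C6. What has to be known about the structures? C2 carries H2 and stands between C6, the inner carbon of the triple bond, and C9, the carbon of the carbonyl group. C7 is the outer end of that triple bond. Reading across the arrow, the C2-H2 bond breaks and the new C6-H2 bond forms. The new O5-C7 bond closes a five-membered ring in the product. C9-C2 rises to a double bond, O5-C9 drops to a single bond, and C6-C7, triple in the reactant, is drawn double in the product.

What must be checked ahead of any energy? A barrier is a barrier at some level, and that level has to be named with it. The saddle point and the minima on both sides were optimised at B3LYP-D3(BJ)/def2-SVP, and every other level in this account is a single point on those structures. Two questions stay open. How high is the barrier at the level of the optimisation, and what is the reaction energy there? How far does the barrier differ at each other level?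

Barriers are counted from the minimum at the reactant end of the path; unless something else is named they are given in electronic energy, in the gas phase, at B3LYP-D3(BJ)/def2-SVP. The calculation gives a barrier of 54.4 kcal/mol in electronic energy above the minimum at the reactant end of the path at B3LYP-D3(BJ)/def2-SVP in the gas phase. The step has a -37.6 kcal/mol reaction energy in electronic energy between the minima at the two ends of the path at B3LYP-D3(BJ)/def2-SVP in the gas phase.

What remains once the dispersion term is taken away from the level of the optimisation? The step now shows a barrier of 54.9 kcal/mol in electronic energy above the minimum at the reactant end of the path at B3LYP/def2-SVP//B3LYP-D3(BJ)/def2-SVP in the gas phase. Its two ends carry a -37.1 kcal/mol reaction energy in electronic energy between the minima at the two ends of the path at B3LYP/def2-SVP//B3LYP-D3(BJ)/def2-SVP in the gas phase. How far does that term move the barrier? At B3LYP-D3(BJ)/def2-SVP, in electronic energy, the D3(BJ) dispersion term moves the barrier, counted from the minimum at the reactant end of the path, by 0.6 kcal/mol, which counts as about the same.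

Next comes M06-2X/def2-TZVP, with its own functional and its own basis set. What barrier does a single point there return? The step carries a barrier of 55.1 kcal/mol in electronic energy above the minimum at the reactant end of the path at M06-2X/def2-TZVP//B3LYP-D3(BJ)/def2-SVP in the gas phase. For the whole step there is a -35.9 kcal/mol reaction energy in electronic energy between the minima at the two ends of the path at M06-2X/def2-TZVP//B3LYP-D3(BJ)/def2-SVP in the gas phase. How far does this stand from the level of the optimisation? In electronic energy in the gas phase, the change from B3LYP-D3(BJ)/def2-SVP to M06-2X/def2-TZVP//B3LYP-D3(BJ)/def2-SVP moves the barrier, counted from the minimum at the reactant end of the path, by 0.7 kcal/mol, which counts as about the same.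

One level remains, again as a single point. What does a sceptic find for the barrier there? The step shows a barrier of 54.2 kcal/mol in electronic energy above the minimum at the reactant end of the path at ωB97M-V/def2-TZVP//B3LYP-D3(BJ)/def2-SVP in the gas phase. Its two ends carry a -35.6 kcal/mol reaction energy in electronic energy between the minima at the two ends of the path at ωB97M-V/def2-TZVP//B3LYP-D3(BJ)/def2-SVP in the gas phase. And the distance from the level of the optimisation? In electronic energy in the gas phase, the change from B3LYP-D3(BJ)/def2-SVP to ωB97M-V/def2-TZVP//B3LYP-D3(BJ)/def2-SVP moves the barrier, counted from the minimum at the reactant end of the path, by 0.2 kcal/mol, which counts as about the same.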